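`C[C:9]([CH3:7])=[C:3](C)[C:1](c1ccccc1)=[O:5]>>C[C:9](=[CH2:7])/[C:3](C)=[C:1](/c1ccccc1)[OH:5]`

`C[C:9]([CH3:7])=[C:3](C)[C:1](C1CC1)=[O:5]>>C[C:9](=[CH2:7])/[C:3](C)=[C:1](/C1CC1)[OH:5]`

The two reactions drawn here belong to one class: read from left to right, each is a [1,5] sigmatropic shift of hydrogen from a methyl group, cis to the carbonyl group, to the oxygen of an enone or enal, giving a dienol.

The single change between the two structures is the group on C1: the phenyl member carries a phenyl group there, the cyclopropyl member a cyclopropyl group. The rest of the drawing is common to both. Each reactant is an enone in which C1 is the carbonyl carbon, double-bonded to O5 and single-bonded to C3. C3 carries a methyl group and is double-bonded to C9, and C9 carries two methyl groups, one of which contains C7 and H7. In both reactions the H7-C7 bond breaks and the H7-O5 bond forms. In the same step, C7-C9 rises to a double bond, C9-C3 drops to a single bond, C3-C1 rises to a double bond and C1-O5 drops to a single bond. The varied group thus stands directly on C1, a reacting atom next to O5, and its own bond to C1 is drawn single on both sides. Each product is a dienol: O5 bears the former H7 as a hydroxyl group on C1, and C7 is a methylene end on C9.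

Either member's barrier starts from the reactant at its lowest located minimum; the barriers are given in electronic energy, in the gas phase; both levels use one set of geometries, optimised at B3LYP-D3(BJ)/def2-SVP; a gap is called only where it is larger than 1.0 kcal/mol.

At B3LYP-D3(BJ)/def2-SVP one finds a barrier of 28.2 kcal/mol for the phenyl member and of 26.5 kcal/mol for the cyclopropyl member; between the two lies a gap of 1.7 kcal/mol, the cyclopropyl member being the lower.

At ωB97M-V/def2-TZVP, the phenyl member has a barrier of 32.2 kcal/mol and the cyclopropyl member one of 29.9 kcal/mol: the two lie 2.3 kcal/mol apart, and the cyclopropyl member has the lower barrier.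

The barriers move by +4.0 kcal/mol for the phenyl member and by +3.4 kcal/mol for the cyclopropyl member between B3LYP-D3(BJ)/def2-SVP and ωB97M-V/def2-TZVP; taken as the cyclopropyl member's barrier less the phenyl member's, the gap is -1.7 kcal/mol at B3LYP-D3(BJ)/def2-SVP and -2.3 kcal/mol at ωB97M-V/def2-TZVP, a move of 0.6 kcal/mol.

Over 148 counted pairs, made of 120 reactions of this class, a single barrier moves by a median of 3.1 kcal/mol, the gap of a pair by a median of 0.3 kcal/mol, signs left aside; eight of ten gaps stay within 0.7 kcal/mol; of the 54 pairs with a called gap at B3LYP-D3(BJ)/def2-SVP the order is the same at ωB97M-V/def2-TZVP for 39, the other way round for none and too close to call for 15; this pair is among those counted.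

When a further pair of the class is taken up, the gap at ωB97M-V/def2-TZVP is estimated as the gap at B3LYP-D3(BJ)/def2-SVP, plus or minus 0.7 kcal/mol in eight cases of ten; a single barrier is another matter: its median move, 3.1 kcal/mol, is at least twice the gap's, 0.3 kcal/mol; what is counted is what the change of level does to a pair's gap, not the error of either level.

This pair's own move of the gap, 0.6 kcal/mol, lies within the 0.7 kcal/mol that covers eight cases of ten; the order of the two holds, with the cyclopropyl member the lower at B3LYP-D3(BJ)/def2-SVP as at ωB97M-V/def2-TZVP.

How often such an estimate holds was counted on some computed cases of the class; for further cases it may hold less often.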